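How far does the barrier of this step move when I change the level of theory?

Start with the drawing, before any energy: `C[Si](C)(C)C/[N:6]=[CH:9]/[O:7][C:3](C)=O>>C[Si](C)(C)C[N:6]([C:3](C)=O)[CH:9]=[O:7]`. On the left, N6 carries a trimethylsilylmethyl group and is joined by a double bond to C9, which bears one hydrogen. C9 also holds O7, and O7 holds C3, the carbonyl carbon of an acetyl group. Two atoms, O7 and C9, stand between C3 and N6. On the right, N6 carries three groups: the trimethylsilylmethyl group, the acetyl group and a formyl group built from C9 and O7. Reading across the arrow, N6-C3 forms and O7-C3 breaks. C9-O7 rises to a double bond, and C9-N6 drops to a single bond. The acetyl group has passed from oxygen to nitrogen.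

The step drawn here, read from left to right, is a Mumm rearrangement.

Now to your question, and it begins with where the structures come from. The saddle point and the minima on both sides were optimised at B3LYP-D3(BJ)/def2-SVP. Every other level here is a single point on those geometries. What does going to each of those levels do to the barrier? How high is the barrier at each of them? And what energy separates the two ends of the step?

One convention comes ahead of all the energies: what follows is electronic energy at B3LYP-D3(BJ)/def2-SVP in the gas phase wherever nothing else is named, with each barrier counted from the reactant at its lowest located minimum.

Take the shifts, one level at a time. From B3LYP-D3(BJ)/def2-SVP to M06-2X/6-31G(d)//B3LYP-D3(BJ)/def2-SVP the barrier, counted from the reactant at its lowest located minimum, rises by 4.8 kcal/mol; both barriers are in electronic energy in the gas phase. Now the next level in the row: from B3LYP-D3(BJ)/def2-SVP to PBE0-D3(BJ)/def2-TZVP//B3LYP-D3(BJ)/def2-SVP the barrier, counted from the reactant at its lowest located minimum, moves by 0.7 kcal/mol, which counts as about the same; both barriers are in electronic energy in the gas phase. The row closes with one further level: from B3LYP-D3(BJ)/def2-SVP to ωB97M-V/def2-TZVP//B3LYP-D3(BJ)/def2-SVP the barrier, counted from the reactant at its lowest located minimum, rises by 1.9 kcal/mol; both barriers are in electronic energy in the gas phase.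

With the shifts in hand, turn to the barriers themselves, in the same order of levels. The starting point is a barrier of 20.6 kcal/mol at B3LYP-D3(BJ)/def2-SVP in the gas phase, in electronic energy, above the reactant at its lowest located minimum. The first single point gives a barrier of 25.4 kcal/mol at M06-2X/6-31G(d)//B3LYP-D3(BJ)/def2-SVP in the gas phase, in electronic energy, above the reactant at its lowest located minimum. The second one brings a barrier of 19.9 kcal/mol at PBE0-D3(BJ)/def2-TZVP//B3LYP-D3(BJ)/def2-SVP in the gas phase, in electronic energy, above the reactant at its lowest located minimum. The row ends with a barrier of 22.5 kcal/mol at ωB97M-V/def2-TZVP//B3LYP-D3(BJ)/def2-SVP in the gas phase, in electronic energy, above the reactant at its lowest located minimum.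

That leaves the far end of the path, where N6 holds both the acetyl and the formyl group. What separates this product from the reactant? The geometry's own level gives a -18.8 kcal/mol reaction energy at B3LYP-D3(BJ)/def2-SVP in the gas phase, in electronic energy, between the reactant and the product, each at its lowest located minimum. On the same structures the calculation then has a -16.6 kcal/mol reaction energy at M06-2X/6-31G(d)//B3LYP-D3(BJ)/def2-SVP in the gas phase, in electronic energy, between the reactant and the product, each at its lowest located minimum. Next in the row stands a -17.6 kcal/mol reaction energy at PBE0-D3(BJ)/def2-TZVP//B3LYP-D3(BJ)/def2-SVP in the gas phase, in electronic energy, between the reactant and the product, each at its lowest located minimum. The last entry is a -16.5 kcal/mol reaction energy at ωB97M-V/def2-TZVP//B3LYP-D3(BJ)/def2-SVP in the gas phase, in electronic energy, between the reactant and the product, each at its lowest located minimum.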